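The 4-bromophenyl member is drawn as `CS[C:3](=[S:7])[O:2][c:5]1ccccc1-c1ccc(Br)cc1>>CS[C:3]([S:7][c:5]1ccccc1-c1ccc(Br)cc1)=[O:2]`, and the 1,3-dioxolan-2-yl member as `CS[C:3](=[S:7])[O:2][c:5]1ccccc1C1OCCO1>>CS[C:3]([S:7][c:5]1ccccc1C1OCCO1)=[O:2]`. Taken from left to right as drawn, each of the two reactions is a 1,3 shift of an aryl group from oxygen to sulfur in O-aryl thiono compounds.

One group separates the 4-bromophenyl member from the 1,3-dioxolan-2-yl member: the substituent on the benzene ring that holds C5, a 4-bromophenyl group in the one and a 1,3-dioxolan-2-yl group in the other. On the left-hand side of both reactions, C3 bears a methylsulfanyl group, a double bond to S7 and a single bond to O2, and O2 joins C3 to the ring carbon C5. On the right-hand side, S7 joins C3 to C5, and C3 bears a double bond to O2. The right-hand side has the new bond C5-S7, and C5-O2 is lost. O2-C3 rises to a double bond, and C3-S7 drops to a single bond. The changed group stands on the ring carbon next to C5, on both sides of each reaction: C5 bears O2 on the left and S7 on the right. In the 4-bromophenyl member, that neighbouring ring carbon is bonded to a second benzene ring, which carries bromine at the position opposite the link. In the 1,3-dioxolan-2-yl member, it is bonded to a carbon of a five-membered ring, and this carbon lies between the ring's two oxygen atoms.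

The four numbers rest on the structures optimised at B3LYP-D3(BJ)/def2-SVP; the four reaction energies are electronic energies, computed for the gas phase; right-hand side less left-hand side, taken between the reactant and the product, each at its lowest located minimum: that is either member's reaction energy; lower means further towards the negative; at 1.0 kcal/mol or less apart, two reaction energies are too close to call. The reaction energies at B3LYP-D3(BJ)/def2-SVP are -12.8 kcal/mol (the 4-bromophenyl member) and -11.7 kcal/mol (the 1,3-dioxolan-2-yl member): the 4-bromophenyl member is lower in reaction energy by 1.1 kcal/mol. For the reaction energy at B3LYP-D3(BJ)/def2-TZVP the calculation returns -14.8 kcal/mol for the 4-bromophenyl member and -14.6 kcal/mol for the 1,3-dioxolan-2-yl member: a difference of 0.2 kcal/mol, too close to call. The difference, the 1,3-dioxolan-2-yl member's reaction energy less the 4-bromophenyl member's, is itself a reaction energy: that of a formal exchange, the 1,3-dioxolan-2-yl member's reaction run forwards and the 4-bromophenyl member's run backwards. On going from B3LYP-D3(BJ)/def2-SVP to B3LYP-D3(BJ)/def2-TZVP the reaction energy of the 4-bromophenyl member shifts by -2.0 kcal/mol, the one of the 1,3-dioxolan-2-yl member by -2.9 kcal/mol; the difference was +1.1 kcal/mol and becomes +0.2 kcal/mol: a change of 0.9 kcal/mol. From 145 reactions of this class 160 pairs were formed and counted: by size, reaction energies shift by 2.4 kcal/mol in the median and differences change by 0.1 kcal/mol; eight in ten differences change by no more than 0.4 kcal/mol; a lower member is named at B3LYP-D3(BJ)/def2-SVP in 60 pairs; at B3LYP-D3(BJ)/def2-TZVP that member stays lower in 51, gives way in none, and the call is too close in 9; this pair is one of the pairs counted for the class. For one more pair from the class, take the difference at B3LYP-D3(BJ)/def2-TZVP to be its value at B3LYP-D3(BJ)/def2-SVP: within 0.4 kcal/mol of that value eight times out of ten; of the 60 ranked pairs the ranking survives in 51; for a single reaction energy the median shift is 2.4 kcal/mol: at least twice a difference's 0.1 kcal/mol; the 0.4 kcal/mol reflects how the differences scatter, not how accurate either level is. For this pair the rule is off by 0.9 kcal/mol, a miss outside the 0.4 kcal/mol that covers eight pairs in ten; the 4-bromophenyl member lies lower at B3LYP-D3(BJ)/def2-SVP, while at B3LYP-D3(BJ)/def2-TZVP no lower member can be named.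

How often such an estimate holds was counted on some computed cases of the class; for further cases it may hold less often.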